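`CC[N:7]=[N+:5]=[N-:3].C[C:8](C)=[CH:2][N+](=O)[O-]>>CC[N:7]1[N:5]=[N:3][C@H:2]([N+](=O)[O-])[C:8]1(C)C`

`COC[N:7]=[N+:5]=[N-:3].C[C:8](C)=[CH:2][N+](=O)[O-]>>COC[N:7]1[N:5]=[N:3][C@H:2]([N+](=O)[O-])[C:8]1(C)C`

Taken from left to right as drawn, the one reaction is a 1,3-dipolar cycloaddition of an azide to an alkene and so is the other.

The ethyl member and the methoxymethyl member differ in the group on N7: in both it begins with a methylene carbon bonded to N7, and that carbon bears a methyl group in the ethyl member and a methoxy group in the methoxymethyl member. On the left-hand side of each reaction stand two separate molecules. One is an organic azide, the nitrogen chain N7, N5, N3, with that group at the N7 end and formal charges on N5 and N3. The other is a nitroalkene: C8 bears two methyl groups, C2 bears a hydrogen and the nitro group, and a double bond joins C8 to C2. On the right-hand side of each reaction stands a single molecule with a five-membered ring. That ring consists of N7, N5, N3, C2 and C8. Two bonds form in both members: N7-C8 and N3-C2. C8-C2 and N7-N5 each drop to a single bond, and the formal charges on N5 and N3 are absent from the right-hand side. No pair of atoms bonded on the left-hand side is unbonded on the right-hand side. The varied group is bonded to N7 on both sides, directly on an atom whose bonds change: the azide end on the left, a ring nitrogen on the right.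

Reactants and products keep the structures optimised at B3LYP-D3(BJ)/def2-SVP, at whichever level their energy is computed; one definition serves both members: right-hand side less left-hand side, taken between the separate, relaxed molecules of the two sides; neither the kind of energy nor the medium changes: each number is an electronic reaction energy in the gas phase; lower means more negative or less positive, and a lower member is named only where the two differ by more than 1.0 kcal/mol.

The ethyl member has a reaction energy of -25.4 kcal/mol at B3LYP-D3(BJ)/def2-SVP, the methoxymethyl member one of -28.2 kcal/mol: a difference of 2.8 kcal/mol, and the methoxymethyl member lies lower.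

At B3LYP-D3(BJ)/def2-TZVP the reaction energy of the ethyl member is -18.0 kcal/mol and that of the methoxymethyl member -19.6 kcal/mol; the difference comes to 1.6 kcal/mol, and the lower value belongs to the methoxymethyl member.

Run the methoxymethyl member's reaction forwards and the ethyl member's backwards, on paper: the energy of that exchange is the methoxymethyl member's reaction energy less the ethyl member's.

The shifts from B3LYP-D3(BJ)/def2-SVP to B3LYP-D3(BJ)/def2-TZVP are +7.4 kcal/mol (the ethyl member) and +8.6 kcal/mol (the methoxymethyl member); the difference reads -2.8 kcal/mol at B3LYP-D3(BJ)/def2-SVP and -1.6 kcal/mol at B3LYP-D3(BJ)/def2-TZVP and so changes by 1.2 kcal/mol.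

For 490 pairs from 505 reactions of the class, signs aside, the median is 6.8 kcal/mol for a reaction energy's shift and 0.4 kcal/mol for a difference's change, and 0.9 kcal/mol bounds the change in eight pairs out of ten; a lower member can be named at B3LYP-D3(BJ)/def2-SVP in 350 pairs: at B3LYP-D3(BJ)/def2-TZVP the same member is lower in 299, the other in 1, and the call is too close in 50; that count includes this pair.

In the case of one more pair from this class, the difference at B3LYP-D3(BJ)/def2-SVP is kept as the estimate at B3LYP-D3(BJ)/def2-TZVP, with 0.9 kcal/mol either way covering eight cases out of ten; in 299 of the 350 ranked pairs the lower member stays the same; single reaction energies are shifted at least twice as much, 6.8 kcal/mol against 0.4 kcal/mol in the median; the 0.9 kcal/mol reflects how the differences scatter, not how accurate either level is.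

This pair: a change of 1.2 kcal/mol in the difference, outside the 0.9 kcal/mol that covers eight pairs in ten; and the methoxymethyl member keeps the lower reaction energy from B3LYP-D3(BJ)/def2-SVP to B3LYP-D3(BJ)/def2-TZVP.

How often such an estimate holds was counted on some computed cases of the class; for further cases it may hold less often.

B3LYP-D3(BJ)/def2-TZVP puts the reaction energies too high: on the same geometries ωB97M-V/def2-TZVP gives -29.2 kcal/mol for the ethyl member and -31.0 kcal/mol for the methoxymethyl member.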